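Which groups sit on the reacting atoms of `c1coc([C@H:8]([C:1]#[CH:6])[O:7][CH:3]=[CH2:4])n1>>c1coc([CH:8]=[C:1]=[CH:6][CH2:4][CH:3]=[O:7])n1`? On the left, C8 bears four different groups: a hydrogen, an oxazole ring, the alkyne carbon C1 and the ether oxygen O7. The oxazole ring is attached through the carbon that stands between its oxygen and its nitrogen. C1 is triply bonded to C6, and C6 carries one hydrogen. O7 links C8 to C3, and C3 carries one hydrogen and a double bond to C4, a methylene end.

As drawn, from left to right, this step is a propargyl Claisen-type [3,3]-sigmatropic rearrangement to an allene.

How are the reacting atoms connected in the reactant? C4, C3, O7, C8, C1 and C6 form one open chain, in that sequence. C4 and C6 are its two ends, and they share no bond. O7-C8 lies at the middle of the chain.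

Which bonds are made and lost outright? One of each: C4-C6 forms, and O7-C8 breaks. At the saddle point the reacting atoms form a ring of six atoms.

Which bonds change their order? C3-O7 rises to a double bond. C4-C3 drops to a single bond. C8-C1 rises to a double bond. C1-C6, a triple bond in the reactant, is a double bond in the product.

What is new in `[O:7]=[CH:3][CH2:4][CH:6]=[C:1]=[CH:8]c1ncco1`? It has an aldehyde group at C3 and an allene running through C8, C1 and C6. C8 now bears its hydrogen and the oxazole ring at one end of the allene, and C6 bears its hydrogen and the methylene carbon C4 at the other.

Both barriers are electronic energies in the gas phase, counted from the reactant at its lowest located minimum, on geometries from B3LYP-D3(BJ)/def2-SVP. From B3LYP-D3(BJ)/def2-SVP to ωB97M-V/def2-TZVP this step's barrier goes from 23.7 kcal/mol to 30.9 kcal/mol: by +7.2 kcal/mol. Its class, 112 steps computed alike, has a median of +4.7 kcal/mol for that change, with eight of ten from +4.0 kcal/mol to +6.5 kcal/mol: this step lies over the upper end of that span. For a next step of this class computed alike: add the class's median to the barrier at B3LYP-D3(BJ)/def2-SVP and allow for 1.8 kcal/mol: so near the sum came to the barrier at ωB97M-V/def2-TZVP in eight of ten or more of these steps. Tried on this step: 28.4 kcal/mol expected, 30.9 kcal/mol found at ωB97M-V/def2-TZVP: off by 2.5 kcal/mol, outside the allowance.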